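The reaction as drawn is `C[C:3]#[CH:6].CCC[S:7][OH:8]>>CCC[S@@:7](/[CH:6]=[CH:3]/C)=[O:8]`. Read the groups off it. The alkyne has two carbons in its triple bond: C3 carries a methyl group and C6 carries one hydrogen. The other partner has a propyl chain on S7, and S7 is joined to O8, which carries H8. In the drawn product C6 is bonded to S7 and keeps its own hydrogen, while C3 keeps its methyl group and now holds the former H8. O8 stays on S7, now joined to it by a double bond, and the propyl chain stays on S7 too. C3 and C6 stay joined to each other in the product, now by a double bond. So S7 and H8 start in one molecule and finish on neighbouring carbons. Three bonds change on the drawing: C3-H8 forms, C6-S7 forms, and O8-H8 breaks.

As drawn, from left to right, this step is a syn addition of a sulfenic acid to an alkyne over five centres, giving the vinyl sulfoxide.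

What is open is how the step runs, and for that we turn to the calculation. Here the level is B3LYP-D3(BJ)/def2-SVP in the gas phase, energies are told in electronic energy and a barrier is measured from the complex of the two partners, save where something else is named. By bond order is meant the Wiberg bond order in the IAO basis, by charge the IAO charge. The path runs in one stage.

The atoms to watch are H8, C3, O8, C6 and S7. 24% of the way along the stretch of the path in which the bonds change, the electronic energy at B3LYP-D3(BJ)/def2-SVP in the gas phase lies 14.6 kcal/mol above the complex of the two partners; C3-H8 measures 1.79 Å (bond order 0.12), C6-S7 measures 2.54 Å (0.18), O8-H8 measures 1.01 Å (0.74).

Where along that stretch does the transition state lie? The transition state comes at 45% of the stretch of the path in which the bonds change. How high is that transition state? The computed climb comes to a 19.5 kcal/mol barrier above the complex of the two partners, in electronic energy at B3LYP-D3(BJ)/def2-SVP in the gas phase. Beside that figure stands a 22.9 kcal/mol barrier above the complex of the two partners, in electronic energy at ωB97M-V/def2-TZVP//B3LYP-D3(BJ)/def2-SVP in the gas phase.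

Next, the hydrogen: do O8-H8 and C3-H8 change together or one after the other? Along the path O8-H8 and C3-H8 change together. At the transition state, how do those two bonds compare? O8-H8 and C3-H8 are about equally far along at the transition state. At what point of the stretch does each of the three bonds reach the middle of its change? C3-H8 reaches half of its change at 48% of the stretch of the path in which the bonds change, C6-S7 reaches half of its change at 46% of that stretch, and O8-H8 reaches half of its change at 47% of that stretch. Is the transition state early, central or late? Early or late is judged here by the bond orders: on average the three forming and breaking bonds have come 40% of their way at the transition state (early under 40%, late over 60%), which makes it central; the place on the way, in per cent of the stretch, is a second measure.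

Now back to H8, C3, O8, C6 and S7 once more. 100% of the way along the stretch of the path in which the bonds change, the electronic energy at B3LYP-D3(BJ)/def2-SVP in the gas phase lies 9.8 kcal/mol below the complex of the two partners; C3-H8 measures 1.10 Å (bond order 0.86), C6-S7 measures 1.88 Å (0.84), O8-H8 measures 1.89 Å (0.06).

From the point at 100% of that stretch the energy has 6.9 kcal/mol yet to fall to the minimum at the product end of the path. For the step as a whole, the calculation gives a reaction energy of -16.7 kcal/mol between the minima at the two ends of the path, in electronic energy at B3LYP-D3(BJ)/def2-SVP in the gas phase. Oxidised sulfur needs a larger basis than def2-SVP. On the same geometries the more reliable ωB97M-V/def2-TZVP gives this step a reaction energy of -23.7 kcal/mol.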